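`COc1cccc(/[C:5](=[CH:2]/[CH-:7][N+:4]#[C:9]C)[CH3:8])c1`

H8-C9 has to be made and H8-C8 has to be broken in the reaction `COc1cccc(/[C:5](=[CH:2]/[CH-:7][N+:4]#[C:9]C)[CH3:8])c1>>COc1cccc([C:5](/[CH:2]=[CH:7]\[N:4]=[CH:9]\C)=[CH2:8])c1`.

As drawn, from left to right, this step is a [1,6] shift of hydrogen from a methyl group, cis to the dipole on the far carbon of the vinyl group, to the nitrile carbon of a C-vinyl nitrile ylide, giving a 2-azatriene.

What is the molecule on the left? It is an open chain with formal charges of both signs. C5 has three partners: the methyl carbon C8, a phenyl ring with a methoxy group meta to C5, and C2, through a double bond. C2 bears one hydrogen and is joined to C7. C7 bears one hydrogen and the formal negative charge, and it is joined to N4. N4 carries the formal positive charge and a triple bond to the nitrile carbon C9, which bears a methyl group of its own.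

Where does the hydrogen go? H8 is one of three hydrogens on C8, and it passes from C8 to C9. C8 is left with two hydrogens as a methylene end, and C9 now bears the former H8 beside its methyl group.

Which bonds change their drawn order along the chain? C8-C5 rises to a double bond. C5-C2 drops to a single bond. C2-C7 rises to a double bond, and C5 and N4 are drawn cis on it. The triple bond at N4 becomes a double bond.

What is the molecule on the right? It is neutral, with no formal charges. Outside the ring its chain holds three double bonds, separated by single bonds: one at the methylene end, one between C2 and C7, and one at N4.

Both levels are run on one set of geometries, from B3LYP-D3(BJ)/def2-SVP; reaction energies are differences between the reactant and the product, each at its lowest located minimum; all energies are electronic energies in the gas phase. From B3LYP-D3(BJ)/def2-SVP to ωB97M-V/def2-TZVP this step's reaction energy goes from -20.1 kcal/mol to -26.9 kcal/mol: a shift of -6.8 kcal/mol. For this class (166 counted steps), shifts run from -5.5 kcal/mol to -2.6 kcal/mol in eight cases of ten, with a median of -4.0 kcal/mol; this step, one of those counted, lies under that span. On a further step of the class, its reaction energy at B3LYP-D3(BJ)/def2-SVP less 4.0 kcal/mol stands for the one at ωB97M-V/def2-TZVP, give or take 1.5 kcal/mol, as far as that span reaches from the median; what the margin covers is the shift's spread among the counted steps, not the error of either level. This step by the rule: -20.1 kcal/mol less 4.0 kcal/mol comes to -24.1 kcal/mol, against -26.9 kcal/mol at ωB97M-V/def2-TZVP, a gap of 2.8 kcal/mol, outside the margin; if the 4.0 kcal/mol is left out, the gap comes to 6.8 kcal/mol.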